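In `C[C:2](C)=[CH:9]O.N=[C:6]=[O:1]>>[H]/N=[C:6]1/[O:1][C@@H:9](O)[C:2]1(C)C`, two methyl groups sit on C2 and a hydroxyl group and a hydrogen sit on C9 of one molecule, while C6 of the other molecule stands between O1 and a nitrogen that carries a hydrogen. A class here gathers steps in which the same bonds change; in this step a carbon-carbon bond forms, a carbon-oxygen bond forms, a carbon-carbon double bond becomes a single bond and a carbon-oxygen double bond becomes a single bond; its fellow members are steps that start from two molecules, from a public data set, recomputed here. In the steps of one class the same bonds change and the same ones share an atom; the members have at most 10 non-hydrogen atoms. The molecule with the hydroxyl group is an enol, with that oxygen attached directly to one carbon of the C2-C9 double bond. Its partner is isocyanic acid, a chain of nitrogen, C6 and O1 joined by two double bonds, with C6 in the middle. The two molecules join crosswise: C2-C6 forms between the enol's dimethyl-bearing carbon and the partner's carbon, and C9-O1 forms between the enol's hydroxyl-bearing carbon and the partner's oxygen. C2-C9 drops to a single bond, and C6-O1 drops to a single bond. At the saddle point, C2, C6, O1 and C9 make up a ring of four atoms. The product is an oxetane, its new ring made of three carbons and one oxygen. In that ring C6 carries a double bond out to the nitrogen, and C9 is a stereocentre as drawn, bearing the hydroxyl group and O1. Geometries from B3LYP-D3(BJ)/def2-SVP; on them electronic energies in the gas phase, barriers from the separated molecules. From M06-2X/def2-TZVP to ωB97M-V/def2-TZVP this step's barrier goes from 42.6 kcal/mol to 40.5 kcal/mol: by -2.1 kcal/mol. For that change the class's median is -1.5 kcal/mol over 193 steps computed alike; eight of ten lie between -2.3 kcal/mol and -0.9 kcal/mol; this step lies inside that span. For a next step of this class computed alike, add the class's median to its barrier at M06-2X/def2-TZVP and allow 0.8 kcal/mol either way for the barrier at ωB97M-V/def2-TZVP: in the class itself that held for eight of ten or more of the steps. Left as it stands, this step's 42.6 kcal/mol at M06-2X/def2-TZVP lies 2.1 kcal/mol from its barrier at ωB97M-V/def2-TZVP; the sum with the median, 41.1 kcal/mol, is 0.6 kcal/mol off, within the allowance. This step is itself among the 193 steps counted.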